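Notes for later: one step, two partners. Left-hand molecule, `[CH2-:5][N+:6]#[C:8]CC`: C8 carries an ethyl group and is joined through a triple bond to N6. N6 bears the formal plus charge, and its other neighbour is C5, a methylene end with the formal minus charge. So the chain C8, N6, C5 holds both formal charges, one on its middle atom and one on a terminus. Right-hand molecule, `C[C:7]#[C:3]C`: C7 and C3 are the alkyne carbons, joined by a triple bond, and each carries one methyl group. As drawn, the two alkyne ends look alike.

The whole reaction as drawn: `CC[C:8]#[N+:6][CH2-:5].C[C:7]#[C:3]C>>CC[C:8]1=[N:6][CH2:5][C:3](C)=[C:7]1C`

As drawn, from left to right, this step is a 1,3-dipolar cycloaddition of a nitrile ylide to an alkyne.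

Two bonds form: C8-C7 and C5-C3. No bond is drawn as breaking. C7-C3 is triple in the alkyne, C8-N6 is triple in the nitrile ylide, and both are drawn double on the right. The drawn product, `CC[C:8]1=[N:6][CH2:5][C:3](C)=[C:7]1C`, holds a five-membered ring. Going round it, the atoms are C8, N6, C5, C3 and C7. C3 is bonded to C5, to C7 and to its methyl group; C7 is bonded to C8, to C3 and to its methyl group. The ethyl group stays on C8, C5 keeps its two hydrogens, and the right-hand side carries no formal charges.

Now the path, from the reactant end onward. Unless something else is named, barriers are counted from the complex of the two partners and given in electronic energy, in the gas phase, at B3LYP-D3(BJ)/def2-SVP. Bond orders are Wiberg bond orders in the IAO basis.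

Look at C8-C7 and C5-C3. 2% into the stretch of the path in which the bonds change, the electronic energy at B3LYP-D3(BJ)/def2-SVP in the gas phase stands at 11.1 kcal/mol above the complex of the two partners; C8-C7 is 2.68 Å long (bond order 0.06), C5-C3 is 2.84 Å long (0.05).

Where does the transition state lie? 27% of the stretch of the path in which the bonds change lies before the transition state.

How high is the climb to it? The calculation finds a barrier that comes to 15.3 kcal/mol above the complex of the two partners, in electronic energy at B3LYP-D3(BJ)/def2-SVP in the gas phase. Beside it stands a barrier that comes to 16.5 kcal/mol above the complex of the two partners, in electronic energy at ωB97M-V/def2-TZVP//B3LYP-D3(BJ)/def2-SVP in the gas phase.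

How far have the two forming bonds changed at the transition state? At the transition state the two forming bonds stand, on average, at 20% of their change in bond order; under 40% counts as early and over 60% as late, so it is early; the per cent of the stretch measures something else, the place on the way. Along the path the bonds change in one stage.

Back to C5-C3 and C8-C7. 50% into the stretch of the path in which the bonds change, the electronic energy at B3LYP-D3(BJ)/def2-SVP in the gas phase stands at 5.2 kcal/mol above the complex of the two partners; C8-C7 is 2.21 Å long (bond order 0.50), C5-C3 is 2.15 Å long (0.54).

At 50% of that stretch the path is not yet at its end: the energy there lies 90.1 kcal/mol above the minimum at the product end of the path. The computed step carries a -84.9 kcal/mol reaction energy between the minima at the two ends of the path, in electronic energy at B3LYP-D3(BJ)/def2-SVP in the gas phase.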